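What has to happen to the bonds in `Clc1ccc([C:4]2=[CH:1][CH2:10][CH:8]=[CH:6][CH2:3]2)cc1>>Clc1ccc(-[c:4]2[cH:1][cH:10][cH:8][cH:6][cH:3]2)cc1.[H][H]`, and how high is the barrier of this step?

One bond has to be made, H10-H3, and two have to be broken, H10-C10 and C3-H3. As drawn, from left to right, this step is a loss of dihydrogen from a cyclohexa-1,4-diene to an arene. Let us go through the reactant atom by atom. It holds two rings. One is a benzene ring with chlorine on one carbon and, on the carbon opposite, the bond to C4 of the other ring. That other ring is the diene ring, with six carbons: C4, C1, C10, C8, C6 and C3, joined in that order, with C3 bonded back to C4. C4 bears the chlorophenyl group and no hydrogen. It is double-bonded to C1, which bears one hydrogen. C8 and C6 make up the second double bond, and each of them bears one hydrogen. The two remaining carbons, C10 and C3, are methylene carbons. C10 stands between C1 and C8, and C3 stands between C6 and C4. Each carries two hydrogens, and one of each pair reacts: H10 on C10, H3 on C3. C10 and C3 lie across the ring from each other, three ring bonds apart by either route, and H10 and H3 start out on these two different carbons.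

The ring bonds change as well. C10-C1, C10-C8, C4-C3 and C3-C6 are single as drawn, and each gains double-bond character. C1-C4 and C6-C8 are double as drawn, and each becomes an arene ring bond. The chlorine and its benzene ring stand on no list of changes.

H10 and H3 leave as dihydrogen, and the six carbons of the diene ring now form a new benzene ring, in which C10 and C3 each bear one hydrogen and C4 still bears the chlorophenyl group.

Counted from the reactant at its lowest located minimum; in this class one molecule passes through the saddle point; all at B3LYP-D3(BJ)/def2-SVP, geometries and harmonic frequencies too, as an ideal gas at 298.15 K and 1 atm. A Gibbs free energy of activation adds to the electronic barrier the changes in zero-point energy, thermal enthalpy and, times minus the temperature, entropy. In electronic energy 46.0 kcal/mol, in free energy 42.1 kcal/mol: this reaction's correction comes to -3.9 kcal/mol. 74 reactions counted for the class: a median correction of -4.0 kcal/mol, four in five between -4.3 kcal/mol and -3.5 kcal/mol; here it lies inside that range. For a further reaction of the class: its electronic barrier less 4.0 kcal/mol, margin 0.5 kcal/mol: enough in at least four of five counted reactions. 46.0 kcal/mol less 4.0 kcal/mol leaves 42.0 kcal/mol; computed: 42.1 kcal/mol; the gap, 0.1 kcal/mol, lies inside the margin.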